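Question: which bonds change when this amine borane meets this imine, and what is the barrier of the step? In `COC(=O)C[NH2+:6][BH3-:9]`, N6 carries a positive formal charge and bears two hydrogens, H6 among them, and a methylene group that links it to the methyl ester group. B9 is bonded to N6, carries a negative formal charge and bears three hydrogens, H9 among them. In `COC[N:2]=[CH2:1]`, N2 is double-bonded to the methylene end C1 and bears a methoxymethyl group. The whole step as drawn is `COC(=O)C[NH2+:6][BH3-:9].COC[N:2]=[CH2:1]>>COC(=O)C[NH:6][BH2:9].COC[NH:2][CH3:1]`. As drawn, from left to right, this step is a transfer of two hydrogens from an amine borane to an imine. On the amine borane, the H6-N6 bond breaks, and so does the B9-H9 bond. On the imine, the H6-N2 bond forms at nitrogen and the H9-C1 bond forms at carbon, while C1-N2 drops to a single bond. N2 is now an amine nitrogen bearing the former H6, and C1 is a methyl carbon bearing the former H9. N6 now bears one hydrogen and B9 two, and neither carries a formal charge. Barriers from the separated molecules, in electronic energy, in the gas phase, on geometries optimised at B3LYP-D3(BJ)/def2-SVP. This step's barrier reads 3.0 kcal/mol at B3LYP-D3(BJ)/def2-SVP and 12.8 kcal/mol at ωB97M-V/def2-TZVP, a move by +9.8 kcal/mol. In its class 122 steps are computed alike, median move +7.8 kcal/mol; eight of ten are found in the span from +6.9 kcal/mol to +8.8 kcal/mol: this step lies over the upper end of that span. The class's median added to the barrier at B3LYP-D3(BJ)/def2-SVP estimates the barrier at ωB97M-V/def2-TZVP for a next step computed alike, 1.0 kcal/mol being the allowance: eight of ten or more of the steps counted came within the allowance. Left as it stands, this step's 3.0 kcal/mol at B3LYP-D3(BJ)/def2-SVP lies 9.8 kcal/mol from its barrier at ωB97M-V/def2-TZVP; with the median added the sum reads 10.8 kcal/mol and misses by 2.0 kcal/mol: outside the allowance. The 122 steps counted include this step.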